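`O=[N+]([O-])[CH2:2][C@@H:1](C(F)(F)F)[O:7][CH:6]=[O:3]`

The trifluoromethyl group sits on C1, and C1 also carries the ester oxygen O7, which links it to C6. The nitro group sits on the neighbouring carbon C2, and C2 also carries H2. The carbonyl oxygen O3 is bonded to C6.

What does the drawn step do to these atoms? The reaction is `O=[N+]([O-])[CH2:2][C@@H:1](C(F)(F)F)[O:7][CH:6]=[O:3]>>[OH:3][CH:6]=[O:7].O=[N+]([O-])/[CH:2]=[CH:1]/C(F)(F)F`. The step drawn here, read from left to right, is an ester pyrolysis (syn elimination of an acid from a carboxylic or carbonic ester). H2-O3 forms, H2-C2 breaks and C1-O7 breaks. C2-C1 rises to a double bond, O7-C6 rises to a double bond, and C6-O3 drops to a single bond. At the transition state the reacting atoms form a ring of six atoms.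

What should the two groups do to the climb? The forecaster pictured a polarized transition structure, with partial positive charge on C1 and partial negative charge on C2. The forecaster reasoned that the nitro group would make H2 easy to remove. The forecaster thought that the trifluoromethyl group would make the loss of O7 harder. The forecaster judged the activation of the hydrogen to be the larger lever, so the barrier should be lowered on balance.

And what should the far end of the step cost? The forecaster reasoned that conjugation of the new double bond with the nitro group would recover some energy. The forecaster expected the trade of a carbon-oxygen and a carbon-hydrogen bond for a carbon-carbon pi bond and an oxygen-hydrogen bond to leave the step uphill.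

How high is the saddle point? Unless something else is named, an energy here is an electronic energy at ωB97M-V/def2-TZVP on geometries from B3LYP-D3(BJ)/def2-SVP in the gas phase and a barrier is counted from the reactant at its lowest located minimum. The calculation finds a barrier of 46.2 kcal/mol at ωB97M-V/def2-TZVP//B3LYP-D3(BJ)/def2-SVP in the gas phase, in electronic energy, above the reactant at its lowest located minimum. The blind forecast of 41.0 kcal/mol for the barrier in electronic energy above the reactant at its lowest located minimum at ωB97M-V/def2-TZVP//B3LYP-D3(BJ)/def2-SVP in the gas phase turned out 5.2 kcal/mol too low.

From where else can the climb be counted? The path begins at a minimum of its own. The same saddle point also carries a barrier of 42.2 kcal/mol at ωB97M-V/def2-TZVP//B3LYP-D3(BJ)/def2-SVP in the gas phase, in electronic energy, above the minimum at the reactant end of the path.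

What does the choice of method do to the number? The barrier in electronic energy above the reactant at its lowest located minimum in the gas phase, always with the saddle point and the minima on both sides as optimised at B3LYP-D3(BJ)/def2-SVP, comes to 42.5 kcal/mol at B3LYP-D3(BJ)/def2-SVP, 45.3 kcal/mol at B3LYP-D3(BJ)/6-31G(d), 46.1 kcal/mol at ωB97X-D/6-311+G(d,p), 46.0 kcal/mol at ωB97X-D/def2-SVP and 46.2 kcal/mol at ωB97M-V/def2-TZVP. Taken one method at a time, the shifts run as follows. With B3LYP-D3(BJ)/def2-SVP as the reference, B3LYP-D3(BJ)/6-31G(d)//B3LYP-D3(BJ)/def2-SVP gives a barrier, counted from the reactant at its lowest located minimum, that is 2.8 kcal/mol higher, in electronic energy in the gas phase. Next, with B3LYP-D3(BJ)/def2-SVP as the reference, ωB97X-D/def2-SVP//B3LYP-D3(BJ)/def2-SVP gives a barrier, counted from the reactant at its lowest located minimum, that is 3.5 kcal/mol higher, in electronic energy in the gas phase. Then, with B3LYP-D3(BJ)/def2-SVP as the reference, ωB97X-D/6-311+G(d,p)//B3LYP-D3(BJ)/def2-SVP gives a barrier, counted from the reactant at its lowest located minimum, that is 3.6 kcal/mol higher, in electronic energy in the gas phase.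

Does a surrounding continuum move the saddle point? Going from the gas phase to a conductor-like polarizable continuum model of acetonitrile at B3LYP-D3(BJ)/def2-SVP, in electronic energy, lowers the barrier, counted from the reactant at its lowest located minimum, by 1.4 kcal/mol. Next, going from the gas phase to the SMD (solvation model based on density) continuum model of acetonitrile at B3LYP-D3(BJ)/def2-SVP, in electronic energy, moves the barrier, counted from the reactant at its lowest located minimum, by 0.3 kcal/mol: the two values count as about the same. Then, going from the gas phase to a conductor-like polarizable continuum model of toluene at B3LYP-D3(BJ)/def2-SVP, in electronic energy, moves the barrier, counted from the reactant at its lowest located minimum, by 0.7 kcal/mol: the two values count as about the same. Finally, going from the gas phase to the SMD (solvation model based on density) continuum model of toluene at B3LYP-D3(BJ)/def2-SVP, in electronic energy, moves the barrier, counted from the reactant at its lowest located minimum, by 0.0 kcal/mol: the two values count as about the same.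

Where does the step lead? The path ends at a reaction energy of 10.0 kcal/mol at ωB97M-V/def2-TZVP//B3LYP-D3(BJ)/def2-SVP in the gas phase, in electronic energy, between the minima at the two ends of the path. The same two ends show a reaction energy of 9.1 kcal/mol at B3LYP-D3(BJ)/def2-SVP in the gas phase, in electronic energy, between the minima at the two ends of the path. The products come to a reaction energy of 19.2 kcal/mol at ωB97M-V/def2-TZVP//B3LYP-D3(BJ)/def2-SVP in the gas phase, in electronic energy, between the separate, relaxed molecules of the two sides. The blind forecast of 12.0 kcal/mol for the reaction energy in electronic energy between the separate, relaxed molecules of the two sides at ωB97M-V/def2-TZVP//B3LYP-D3(BJ)/def2-SVP in the gas phase turned out 7.2 kcal/mol too low.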